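`CC[C:4]#[N+:9][N-:3]/[C:1](OC)=[N:2]/C`

An ethyl group sits on C4 and a methyl group on N2 in the step as drawn, `CC[C:4]#[N+:9][N-:3]/[C:1](OC)=[N:2]/C>>CC[c:4]1[n:9][n:3][c:1](OC)[n:2]1C`. The step drawn here, read from left to right, is a ring closure of an N-imidoyl nitrile imine to a 4H-1,2,4-triazole. From C4 the reactant runs as an open chain through N9 and N3 to C1 and on to N2. C4 is joined to N9 by a triple bond; N9 bears a formal positive charge and its neighbour N3 a formal negative charge. C1 carries a methoxy group, has a single bond to N3 and is double-bonded to N2. The product is a five-membered ring of two carbons and three nitrogens, in which N3 and N9 are neighbours and N2 stands between C1 and C4. Neither N3 nor N9 has a formal charge there. One bond is new on the product side: C4-N2, which joins the two ends of the chain and closes the ring. No bond is gone as drawn. In a Kekulé drawing of the ring with double bonds at C4 and at C1, C4-N9 drops to a double bond, N3-C1 rises to a double bond, and C1-N2 drops to a single bond. Both levels are run on one set of geometries, from B3LYP-D3(BJ)/def2-SVP; a reaction energy is the difference between the reactant and the product, each at its lowest located minimum; electronic energies in the gas phase are used throughout. For this step the calculation gives a reaction energy of -56.0 kcal/mol at M06-2X/def2-TZVP and of -59.2 kcal/mol at ωB97M-V/def2-TZVP: the reaction energy shifts by -3.2 kcal/mol. For this class (65 counted steps), shifts run from -4.2 kcal/mol to -3.1 kcal/mol in eight cases of ten, with a median of -3.8 kcal/mol; this step, one of those counted, lies inside that span. As to a further step of the class, take 3.8 kcal/mol off its reaction energy at M06-2X/def2-TZVP to estimate the one at ωB97M-V/def2-TZVP; 0.7 kcal/mol is the margin, that span's farthest reach from its median; what the margin covers is the shift's spread among the counted steps, not the error of either level. On this step: -56.0 kcal/mol less 3.8 kcal/mol gives -59.8 kcal/mol, where ωB97M-V/def2-TZVP gives -59.2 kcal/mol, a gap of 0.6 kcal/mol, inside the margin; the rule aside, 3.2 kcal/mol separates the value at M06-2X/def2-TZVP from the value at ωB97M-V/def2-TZVP.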